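Question: in the step `C[C:4]#[N+:1][N-:8]c1ccccc1.C[CH:3]=[CH2:7]>>C[C:4]1=[N:1][N:8](c2ccccc2)[CH2:7][C@H:3]1C`, which bonds change between which atoms, and what barrier does the calculation find? The nitrile imine `C[C:4]#[N+:1][N-:8]c1ccccc1` carries a methyl group on C4 and a phenyl group on N8, with N1 standing between these two atoms. The alkene `[CH2:7]=[CH:3]C` carries a methyl group and one hydrogen on C3, and two hydrogens on C7. The step drawn here, read from left to right, is a 1,3-dipolar cycloaddition of a nitrile imine to an alkene. In the nitrile imine, C4 is triply bonded to N1, N1 bears the formal positive charge and N8 the formal negative charge. Two bonds form: C4-C3 joins the carbon with the methyl group of the nitrile imine to the alkene carbon with the methyl group, and N8-C7 joins the nitrogen with the phenyl group to the unsubstituted alkene carbon. C3-C7 drops to a single bond. C4-N1, triple in the nitrile imine, is drawn double in the product `C[C:4]1=[N:1][N:8](c2ccccc2)[CH2:7][C@H:3]1C`, a neutral five-membered ring with a single drawn stereocentre at C3. Barriers are told in electronic energy, at B3LYP-D3(BJ)/def2-SVP; no structure was relaxed in a solvent model: each such model acts on the gas-phase geometries as they are; every barrier is taken from the separated molecules. The barrier of this step is 3.4 kcal/mol in the gas phase, 4.3 kcal/mol in a conductor-like polarizable continuum model of toluene; the shift with the change of medium is +0.9 kcal/mol. In the class as counted, 217 steps, the same change of medium shifts the barrier by +1.2 kcal/mol in the median, and by +0.8 kcal/mol to +1.7 kcal/mol in eight of ten; this step, itself counted, lies within that span. When a further step of the class is taken up, add 1.2 kcal/mol to its barrier in the gas phase to estimate the one in the conductor-like model of toluene, in most cases within 0.5 kcal/mol (so far does the span reach from its median); the margin is on the shift alone, not on how true the continuum model is. On the present step 3.4 kcal/mol plus 1.2 kcal/mol comes out at 4.6 kcal/mol; the calculation in the conductor-like model of toluene gives 4.3 kcal/mol, so that 0.3 kcal/mol lies between the two, inside the margin; without the 1.2 kcal/mol of the rule the gap is 0.9 kcal/mol.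

How often such an estimate holds was counted on some computed cases of the class; for further cases it may hold less often.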